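We start with the forecaster's first thought, which goes straight to the bridge in the drawing: `O=[C:7]1[C@H:4]2[C@@H](c3ccccn3)C[C@H:9]([CH:3]=[CH:2]2)[O:8]1>>O=[C:7]=[O:8].c1ccc([C@H]2C[CH:9]=[CH:3][CH:2]=[CH:4]2)nc1`. As drawn, from left to right, this step is a retro-Diels-Alder loss of carbon dioxide from the bicyclic adduct of a 2-pyrone and an alkene.

Let us read the left side slowly, as anyone at this board can. The carbocycle has six members: C4, the carbon bearing the pyridyl group, a methylene carbon, C9, C3 and C2. Across this ring runs a bridge of two atoms, C7 and O8, with C7 joined to C4 and O8 joined to C9. C7 also carries the carbonyl oxygen, so the bridge is a lactone. The one double bond of the carbocycle stands between C2 and C3. On the right we find carbon dioxide and a cyclohexadiene that still carries the pyridyl group. Reading across the arrow, we see that C4-C7 breaks and C9-O8 breaks. In the same step C2-C3 drops to a single bond, while C4-C2 and C3-C9 each rise to a double bond. O8-C7 rises to a double bond as well.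

With only these structures in hand, what can we say about the barrier and the saddle point? The forecaster pictured electrons moving round a closed cycle in one event, with no intermediate on the way. The forecaster reasoned that a very stable linear triatomic fragment and a conjugated diene should supply a strong driving force. It reasoned that a loss of this kind would need heating but not harsh conditions. The pyridyl group should have a small electronic influence, given its seat on a saturated carbon next to C4. The forecaster inferred a barrier from that picture of heating without harshness. The forecaster judged that an exothermic but not extreme step would have a central transition state. The forecaster assumed that C4-C7 would be the weaker of the two breaking bonds. It mistakenly expected that bond to lead to the better stabilised allylic fragment, when in fact breaking either bond leaves a similarly substituted allylic unit. The forecaster expected both bonds to be clearly stretched at the transition state, with the carbon-carbon separation beyond the carbon-oxygen one.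

Now we leave the drawing and turn to the calculation, beginning with the energies. Unless something else is named, an energy here is an electronic energy with zero-point energy at PBE0-D3(BJ)/def2-TZVP on geometries from B3LYP-D3(BJ)/def2-SVP in the gas phase, and a barrier is counted from the reactant at its lowest located minimum. Comparing the two sides of the step, the calculation arrives at a reaction energy of -4.5 kcal/mol in electronic energy with zero-point energy between the separate, relaxed molecules of the two sides at PBE0-D3(BJ)/def2-TZVP//B3LYP-D3(BJ)/def2-SVP in the gas phase. For the climb to the saddle point, it gives a 33.2 kcal/mol barrier in electronic energy with zero-point energy above the reactant at its lowest located minimum at PBE0-D3(BJ)/def2-TZVP//B3LYP-D3(BJ)/def2-SVP in the gas phase. The blind forecast of 31.0 kcal/mol for the barrier in electronic energy with zero-point energy above the reactant at its lowest located minimum at PBE0-D3(BJ)/def2-TZVP//B3LYP-D3(BJ)/def2-SVP in the gas phase came out 2.2 kcal/mol too low.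

What does the geometry look like? We begin with the carbon-carbon bond of the bridge, and the optimised structures have C4-C7 measuring 1.53 Å at the reactant end of the path and C4-C7 measuring 1.79 Å at the transition state. The forecast of 2.22 Å for C4-C7 came out 0.43 Å too long.

Across the ring, on the other side of the bridge, we have C9-O8 measuring 1.45 Å at the reactant end of the path and C9-O8 measuring 2.20 Å at the transition state. The forecast of 2.02 Å for C9-O8 came out 0.18 Å too short.

Lengths alone leave us wanting the electronic side of the story. By bond order is meant the Wiberg bond order in the IAO basis, by charge the IAO charge, at B3LYP-D3(BJ)/def2-SVP. The two breaking bonds appear at the saddle point as C4-C7 with a bond order of 0.59 at the transition state and C9-O8 with a bond order of 0.27. Around the ring, the same structure shows C4-C2 with a bond order of 1.27, C3-C9 with a bond order of 1.43 and C2-C3 with a bond order of 1.45. On the bridge we read O8-C7 with a bond order of 1.52.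

O8 is the atom to watch there, so we set its two values side by side: the path opens with a charge of -0.34 e on O8 at the reactant end of the path and reaches a charge of -0.44 e on O8 at the transition state.

How do the two breaking bonds move along the path? Along the path the bonds change in one stage. Along the path C4-C7 lags behind C9-O8. The calculation assigns the saddle point a synchronicity of 0.69 at the transition state.

How far has each of them come? C4-C7 stands at 37% of its change in bond order at the transition state, and C9-O8 stands at 71% of its change in bond order. On average the two breaking bonds stand at 54% of their change in bond order. The blind forecast that the transition state would be central holds: this is a central transition state.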